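Let us look at which groups sit on the reacting atoms in `CC(=O)[N-:1]/[N+:5](C)=[N:6]/C.Cl[C:9]#[CH:8]>>CC(=O)[N:1]1[N:5](C)[N:6](C)[C:9](Cl)=[CH:8]1`. N1 carries the acetyl group and the formal negative charge. N5, in the middle of the chain, carries a methyl group and the formal positive charge, and N6 at the far end carries another methyl group. On the alkyne, C9 bears the chlorine and C8 bears a hydrogen. Two new bonds form, N6-C9 and N1-C8, and the product as drawn has a ring of five atoms.

As drawn, from left to right, this step is a 1,3-dipolar cycloaddition of an azimine to an alkyne.

The forecaster reasoned that the azimine should be among the more reactive nitrogen dipoles. It expected the three-nitrogen chain to lack strong delocalization, which is probably mistaken, since an azimine's pi electrons are spread over the whole chain, as in an allyl anion. It also expected the acetyl group to stabilize the ground state only moderately. Bending the linear alkyne carbons should cost energy at the transition state. The forecaster reasoned that the barrier should come from balancing the reactive dipole against that cost. For the reaction energy, two strong sigma bonds were expected to replace one alkyne pi bond and the internal pi stabilization of the dipole. The forecaster reasoned that consuming the high-energy azimine should add to the energy released.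

Now the energies. Energies are given in electronic energy at ωB97M-V/def2-TZVP//B3LYP-D3(BJ)/def2-SVP in the gas phase, unless something else is named, and a barrier is counted from the separated molecules. The calculation arrives at an 11.6 kcal/mol barrier in electronic energy above the separated molecules at ωB97M-V/def2-TZVP//B3LYP-D3(BJ)/def2-SVP in the gas phase. The blind forecast of 11.0 kcal/mol for the barrier in electronic energy above the separated molecules at ωB97M-V/def2-TZVP//B3LYP-D3(BJ)/def2-SVP in the gas phase came out 0.6 kcal/mol too low, which counts as a hit.

Let us walk along the kinds of energy. With the zero-point term included we have a 12.6 kcal/mol barrier in electronic energy with zero-point energy above the separated molecules at ωB97M-V/def2-TZVP//B3LYP-D3(BJ)/def2-SVP in the gas phase. The enthalpy of activation is the heat needed to take the starting molecules to the saddle point, the electronic energy with zero-point and thermal terms added. Next on the board comes an 11.9 kcal/mol barrier in enthalpy above the separated molecules at ωB97M-V/def2-TZVP//B3LYP-D3(BJ)/def2-SVP in the gas phase. The free energy brings us to a 24.5 kcal/mol barrier in free energy (harmonic, 1 atm) above the separated molecules at ωB97M-V/def2-TZVP//B3LYP-D3(BJ)/def2-SVP in the gas phase. Treating the low modes separately, we write a 24.4 kcal/mol barrier in free energy (low modes after Grimme, 1 atm) above the separated molecules at ωB97M-V/def2-TZVP//B3LYP-D3(BJ)/def2-SVP in the gas phase. Changing the standard state as well, we reach a 22.5 kcal/mol barrier in free energy (low modes after Grimme, 1 M) above the separated molecules at ωB97M-V/def2-TZVP//B3LYP-D3(BJ)/def2-SVP in the gas phase.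

Where do we start the count? The two partners can first form a complex, the minimum at the reactant end of the path. From that minimum we find a 15.4 kcal/mol barrier in electronic energy above the complex of the two partners at ωB97M-V/def2-TZVP//B3LYP-D3(BJ)/def2-SVP in the gas phase. The same zero, with the low modes and standard state of our last entry, gives us an 18.3 kcal/mol barrier in free energy (low modes after Grimme, 1 M) above the complex of the two partners at ωB97M-V/def2-TZVP//B3LYP-D3(BJ)/def2-SVP in the gas phase. Counted from the complex of the two partners the barrier in electronic energy at B3LYP-D3(BJ)/def2-SVP in the gas phase is 5.9 kcal/mol higher than counted from the separated molecules. Keep basis-set superposition in mind: with a double-zeta basis, partners that sit close use each other's basis functions, so the complex and the saddle point both come out a few kcal/mol too low relative to the separated molecules.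

Where does the step lead? We write down a -67.2 kcal/mol reaction energy in electronic energy between the separate, relaxed molecules of the two sides at ωB97M-V/def2-TZVP//B3LYP-D3(BJ)/def2-SVP in the gas phase. The blind forecast of -48.0 kcal/mol for the reaction energy in electronic energy between the separate, relaxed molecules of the two sides at ωB97M-V/def2-TZVP//B3LYP-D3(BJ)/def2-SVP in the gas phase came out 19.2 kcal/mol too high. The path shows a -63.4 kcal/mol reaction energy in electronic energy between the minima at the two ends of the path at ωB97M-V/def2-TZVP//B3LYP-D3(BJ)/def2-SVP in the gas phase. We also note a -63.1 kcal/mol reaction energy in electronic energy between the minima at the two ends of the path at B3LYP-D3(BJ)/def2-SVP in the gas phase.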